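Seeing `C=C(ON)C(N)OC` next to `C=C(OC)C(N)ON`, the forecaster thought of a double migration in which two oxygen groups swap places on neighbouring carbons. The forecaster pictured one small ring of four atoms, with each carbon expected to give up one oxygen and take on the other at once. To the forecaster such a four-centre swap should be costly, because the small ring would force poor overlap.

Before going on with that reasoning, here is what the drawn structures say, for my own bookkeeping. The labelled reaction is `C=[C:1]([O:7]N)[CH:5](N)[O:4]C>>C=[C:1]([O:4]C)[CH:5](N)[O:7]N`. In the reactant C1 is the inner carbon of the terminal double bond and bears O7, the oxygen of the aminooxy group. C5 is its neighbour and bears an amino group and O4, the oxygen of the methoxy group. In the product the two oxygens have changed carbons. Four bonds change: C5-O4 breaks, C1-O7 breaks, C5-O7 forms, C1-O4 forms. The reacting atoms C1, C5, O4 and O7 make up the ring of four atoms at the transition state.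

Back to the forecast. The forecaster reasoned that the amino nitrogen on C5 would support positive character growing on that carbon as its oxygen leaves. It thought that C1 could carry some positive character too, though less comfortably, but mistakenly credited this to the double bond, which gives no resonance support to a cation at that vinylic carbon. The forecaster argued that the lone pairs of both moving oxygens could bridge the carbon-carbon bond. The forecaster concluded that the barrier should lie above that of simple pericyclic shifts and below that of an unassisted four-centre swap.

On the look of the transition state, the forecaster judged the two sides to be close in energy, since each would have one oxygen on the double-bond carbon and one on the amine-bearing carbon. The forecaster inferred that a near-thermoneutral step with a symmetric bonding pattern should have a central transition state. It expected both breaking bonds to be stretched there, and it expected the one at C1 to be slightly the shorter, because the cationic character at C5 was thought to be better supported.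

Now the calculation, geometry first. The saddle point shows 2.28 Å for C5-O7 and 1.92 Å for C1-O4 and 2.03 Å for C5-O4 and 2.04 Å for C1-O7 at the transition state. On the two breaking bonds: C5-O4 at the transition state, 2.03 Å, and C1-O7, 2.04 Å, are about the same. On the two forming bonds: C5-O7 at the transition state, 2.28 Å, is longer than C1-O4, 1.92 Å.

Next, how much bonding sits in those distances. A note on definitions: the bond orders are of Wiberg's kind, in the IAO basis and the charges are IAO charges, at B3LYP-D3(BJ)/def2-SVP on the data set's geometries. For the breaking pair, C5-O4 has made 73% of its change in bond order at the transition state, and C1-O7 has made 70% of its change in bond order. For the forming pair, C5-O7 has made 13% of its change in bond order, and C1-O4 has made 34% of its change in bond order. Setting breaking against forming at C5: at the transition state, C5-O4 is further along than C5-O7. The same question at C1: C1-O7 is further along than C1-O4 at the transition state. Over the whole ring, the four forming and breaking bonds have made 48% of their change in bond order on average at the transition state, and the calculation gives a synchronicity of 0.66 at the transition state. The charges on the ring carbons come out as C5 with a charge of 0.17 e at the transition state and C1 with a charge of 0.21 e. The two oxygens show O4 with a charge of -0.52 e and O7 with a charge of -0.53 e.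

Then the energies, and a convention to fix for them: the level is B3LYP-D3/TZVP in the gas phase and the energies are given in electronic energy, unless something else is named; a barrier is counted from the reactant as the data set optimised it on its own. The RGD1 data set reports no path followed from this saddle point at a DFT level; it assigned the saddle point to this reaction with a trained classifier; the energies, at B3LYP-D3/TZVP, are the set's own, and the bond orders and charges are ours, at B3LYP-D3(BJ)/def2-SVP on the set's geometries. For the forward direction the calculation gives a 78.5 kcal/mol barrier in electronic energy at B3LYP-D3/TZVP in the gas phase (above the reactant as the data set optimised it on its own). Between the two sides it gives a -5.1 kcal/mol reaction energy in electronic energy at B3LYP-D3/TZVP in the gas phase (between the molecules of the two sides, each as the data set optimised it on its own). At this level the calculation puts the step further downhill than the forecaster's near-thermoneutral guess. For the way back it gives a reverse barrier of 83.5 kcal/mol in electronic energy at B3LYP-D3/TZVP in the gas phase (above the product as the data set optimised it on its own).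

Verdicts, item by item. On the height: the blind forecast of 40.0 kcal/mol for the barrier in electronic energy at B3LYP-D3/TZVP in the gas phase (above the reactant as the data set optimised it on its own) was 38.5 kcal/mol too low. On the position of the saddle point: the blind forecast that the transition state would be central holds: the transition state is central. On the bond at the amine-bearing carbon: the blind forecast of 2.03 Å for C5-O4 at the transition state was exactly right, which counts as a hit. On the bond at the double-bond carbon: the forecast of 1.97 Å for C1-O7 was 0.07 Å too short, which counts as a hit.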